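Let us draw what we have: `CC(C)C[N@H+:6](C)[BH3-:1].C[CH:5]=[O:7]>>CC(C)C[N:6](C)[BH2:1].C[CH2:5][OH:7]`. On the left, N6 carries an isobutyl group, a methyl group and H6, and it is bonded to B1, which carries H1. The carbonyl partner here is `C[CH:5]=[O:7]`, with a methyl group on C5. Its counterpart in the other member is `[CH2:5]=[O:7]`, with a hydrogen in that place. The change sits directly on C5, an atom that takes on a new bond. Reading across the arrow, H6-O7 and H1-C5 form, H6-N6 and B1-H1 break, and C5-O7 drops to a single bond.

From the structures one would expect the methyl group to push electron density into C5 and make that carbon a poorer target for the hydride on B1. The forecaster reasoned that a carbonyl carrying a methyl group would start out better stabilised and would give up its double bond at greater cost. The forecaster argued that the groups on N6 would feel a methyl on C5 more than a hydrogen. The forecaster expected the proton's passage to O7 to feel the methyl group hardly at all. The forecaster concluded that the hydrogen member should have the lower barrier. The forecaster guessed a definite figure for the gap between them.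

The level is ωB97M-V/def2-TZVP//B3LYP-D3(BJ)/def2-SVP in the gas phase, the energies are given in electronic energy and a barrier is counted from the separated molecules, unless something else is named. The blind forecast that the hydrogen member would have the lower barrier holds: the barrier in electronic energy above the separated molecules at ωB97M-V/def2-TZVP//B3LYP-D3(BJ)/def2-SVP in the gas phase for the methyl member, 8.7 kcal/mol, is higher than that for the hydrogen member, 4.9 kcal/mol. On the size of the gap: the blind forecast of 3.0 kcal/mol for the gap by which the hydrogen member would lie below the other, both barriers taken in electronic energy above the separated molecules at ωB97M-V/def2-TZVP//B3LYP-D3(BJ)/def2-SVP in the gas phase, came out 0.8 kcal/mol too small, which counts as a hit. Written as one difference, the barrier in electronic energy above the separated molecules at ωB97M-V/def2-TZVP//B3LYP-D3(BJ)/def2-SVP in the gas phase of the methyl member lies 3.8 kcal/mol above that of the hydrogen member.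

We now go to the saddle points. By bond order is meant the Wiberg bond order in the IAO basis, by charge the IAO charge, at B3LYP-D3(BJ)/def2-SVP. The methyl member shows lengths of 1.35 Å for H6-O7 and 1.34 Å for H1-C5 and 1.16 Å for H6-N6 and 1.39 Å for B1-H1 at the transition state of the methyl member. The hydrogen member shows lengths of 1.38 Å for H6-O7 and 1.34 Å for H1-C5 and 1.14 Å for H6-N6 and 1.40 Å for B1-H1 at the transition state of the hydrogen member. The two members are about the same in the H1-C5 distance, the H6-N6 distance, the B1-H1 distance, the charge on H6, the charge on N6, the charge on B1, the charge on H1 and the charge on O7, all at the transition state.

Two things stay open: H6-O7, with its two lengths on the board, and the charge on C5. At that carbon, the charge on C5 at the transition state of the hydrogen member, 0.03 e, is more negative than that at the transition state of the methyl member, 0.17 e.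

Now we ask how evenly the bonds change in each member. H1-C5 is further along than H6-O7 at the transition state of the methyl member, and at the transition state of the methyl member, H6-O7 and H6-N6 are about equally far along. At the transition state of the hydrogen member, H6-O7 is less advanced than H1-C5, and H6-O7 and H6-N6 are about equally far along at the transition state of the hydrogen member. As for the place on the path, the transition state of the methyl member is central, and the transition state of the hydrogen member is early.

Then we look at where the step ends: the reaction energy in electronic energy between the separate, relaxed molecules of the two sides at ωB97M-V/def2-TZVP//B3LYP-D3(BJ)/def2-SVP in the gas phase for the methyl member, -19.0 kcal/mol, is higher than that for the hydrogen member, -24.8 kcal/mol. We close the board with a second pair of barriers: the barrier in electronic energy above the separated molecules at B3LYP-D3(BJ)/def2-SVP in the gas phase for the methyl member, 1.0 kcal/mol, is higher than that for the hydrogen member, -3.1 kcal/mol.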